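Begin with what the drawing shows, and trust nothing else yet. The azide `CC(C)(C)[N:6]=[N+:4]=[N-:2]` has a tert-butyl group on N6, the middle nitrogen N4 next to it, and N2 at the other end with no group on it. The alkene `CO[C:9](C)=[CH2:7]` has a methoxy group and a methyl group on C9, while C7 is a bare methylene end with two hydrogens.

What has to be settled is which nitrogen meets which carbon, and the drawing allows two answers. Both end in a ring of five atoms, three nitrogens and two carbons. On the substituted carbon at substituted nitrogen path, the bonds N6-C9 and N2-C7 form: `CC(C)(C)[N:6]=[N+:4]=[N-:2].CO[C:9](C)=[CH2:7]>>CO[C@@:9]1(C)[N:6](C(C)(C)C)[N:4]=[N:2][CH2:7]1`. On the substituted carbon at terminal nitrogen path, the bonds N6-C7 and N2-C9 form: `CC(C)(C)[N:6]=[N+:4]=[N-:2].CO[C:9](C)=[CH2:7]>>CO[C@:9]1(C)[N:2]=[N:4][N:6](C(C)(C)C)[CH2:7]1`. The product `CO[C@:9]1(C)[CH2:7][N:2]=[N:4][N:6]1C(C)(C)C` has N6 joined to C9, and the product `CO[C@@:9]1(C)[CH2:7][N:6](C(C)(C)C)[N:4]=[N:2]1` has N6 joined to C7.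

What could one say before any calculation? The forecaster reasoned that the methoxy group on C9 would put the larger frontier coefficient of the alkene on C7. It reasoned that the vacant orbital of the azide would have its largest coefficient on N2. The forecaster judged that joining these two ends would be the favourable match and that N6 would then go to C9. The forecaster thought that the tert-butyl group would press against the substituted C9 on that path and would erode part of the electronic advantage. The forecaster expected that the substituted carbon at substituted nitrogen path would still have the lower barrier, and that the margin would be reduced by that contact.

Unless something else is named, an energy here is an electronic energy at ωB97M-V/def2-TZVP on geometries from B3LYP-D3(BJ)/def2-SVP in the gas phase and a barrier is counted from the separated molecules. The blind forecast that the substituted carbon at substituted nitrogen path would have the lower barrier holds: the barrier in electronic energy above the separated molecules at ωB97M-V/def2-TZVP//B3LYP-D3(BJ)/def2-SVP in the gas phase on the substituted carbon at terminal nitrogen path, 28.0 kcal/mol, is higher than that on the substituted carbon at substituted nitrogen path, 21.9 kcal/mol. On the size of the margin, the blind forecast of 2.5 kcal/mol for the gap by which the substituted carbon at substituted nitrogen path would lie below the other, both barriers taken in electronic energy above the separated molecules at ωB97M-V/def2-TZVP//B3LYP-D3(BJ)/def2-SVP in the gas phase, came out 3.6 kcal/mol too small.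

What, then, is the gap itself? The substituted carbon at substituted nitrogen path is favoured over the substituted carbon at terminal nitrogen path, of the paths computed: the barrier in electronic energy above the separated molecules at ωB97M-V/def2-TZVP//B3LYP-D3(BJ)/def2-SVP in the gas phase of the substituted carbon at terminal nitrogen path lies 6.1 kcal/mol above that of the substituted carbon at substituted nitrogen path. A sceptic asks for a second look at the same pair of paths. The barrier in electronic energy above the separated molecules at B3LYP-D3(BJ)/def2-SVP in the gas phase on the substituted carbon at substituted nitrogen path, 15.1 kcal/mol, is lower than that on the substituted carbon at terminal nitrogen path, 21.4 kcal/mol. And the products at the other end of each path? The reaction energy in electronic energy between the separate, relaxed molecules of the two sides at ωB97M-V/def2-TZVP//B3LYP-D3(BJ)/def2-SVP in the gas phase on the substituted carbon at terminal nitrogen path, -26.8 kcal/mol, is lower than that on the substituted carbon at substituted nitrogen path, -25.7 kcal/mol.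

So much for heights. What do the two transition states look like, and what separates them? At each one the reacting atoms form a ring of five atoms. The charges are IAO charges and the bond orders are of Wiberg's kind, in the IAO basis, at B3LYP-D3(BJ)/def2-SVP. Where do they stand along the path? The transition state is early in both paths. How far have the forming bonds come by then? The mean share of their change in bond order that the two forming bonds have made at the transition state of the substituted carbon at substituted nitrogen path, 36%, and that at the transition state of the substituted carbon at terminal nitrogen path, 35%, are about the same.

A mean can hide a difference between two bonds. Each pair needs its own look. At the transition state of the substituted carbon at substituted nitrogen path, N6-C9 is less advanced than N2-C7, and at the transition state of the substituted carbon at terminal nitrogen path, N6-C7 and N2-C9 are about equally far along. One figure for this is the synchronicity: the synchronicity at the transition state of the substituted carbon at substituted nitrogen path, 0.73, is smaller than that at the transition state of the substituted carbon at terminal nitrogen path, 0.96.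

That leaves the charges, which no drawing can give. Take C9 and then C7. The substituted carbon at substituted nitrogen path has a charge of 0.27 e on C9 at the transition state of the substituted carbon at substituted nitrogen path and a charge of -0.34 e on C7. The substituted carbon at terminal nitrogen path has a charge of 0.20 e on C9 at the transition state of the substituted carbon at terminal nitrogen path and a charge of -0.28 e on C7. Now N2, the nitrogen with no group on it. The charge on N2 at the transition state of the substituted carbon at terminal nitrogen path, -0.23 e, is more negative than that at the transition state of the substituted carbon at substituted nitrogen path, -0.20 e. Then N6, the nitrogen with the tert-butyl group. The charge on N6 at the transition state of the substituted carbon at substituted nitrogen path, -0.28 e, is more negative than that at the transition state of the substituted carbon at terminal nitrogen path, -0.20 e.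

Does the charge on N6 at the transition state go along with the barrier in this pair?

In this pair the lower barrier in electronic energy above the separated molecules at ωB97M-V/def2-TZVP//B3LYP-D3(BJ)/def2-SVP in the gas phase goes with the more negative charge on N6 at the transition state.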